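On seeing `N#CC[C:9](CC#N)=[S+:4][O-:2].C[C:1]#[C:6]Br>>C[C:1]1=[C:6](Br)[O:2][S:4][C:9]1(CC#N)CC#N`, the forecaster thought at once of a three-atom unit closing onto a two-atom unit.

What do the structures themselves say? As drawn, from left to right, this step is a 1,3-dipolar cycloaddition of a sulfine (a thiocarbonyl oxide) to an alkyne. Partner A is `N#CC[C:9](CC#N)=[S+:4][O-:2]`, which bears O2, S4 and C9, and partner B is `C[C:1]#[C:6]Br`, which bears C1 and C6. In partner A, S4 stands between O2 and C9, with a formal positive charge on S4 and a formal negative charge on O2. C9 carries two cyanomethyl groups. In partner B, C1 carries a methyl group and C6 carries a bromine. Two bonds form, C9-C1 and O2-C6, and they close a five-membered ring of O2, S4, C9, C1 and C6. The triple bond C1-C6 of partner B stands as a double bond in that ring, the double bond C9-S4 of partner A becomes a single bond, and each substituent stays on its own carbon.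

Where on the path should the saddle point lie? The forecaster reasoned that the two cyanomethyl groups would pull electron density away from C9. It expected the methyl group to make C1 the richer end of the alkyne, probably mistakenly, since a methyl group usually enriches the far carbon, here C6. It reasoned that the bromine would make C6 the carbon that an oxygen nucleophile would prefer. Both tendencies were expected to point to the regiochemistry of the drawn product. The forecaster judged this electronic match reasonable but not strong, since neither partner should carry a powerful activating group. The saddle point was expected to sit near the middle of the path, neither very early nor very late.

How long should the two new bonds be there? The forecaster judged C9 and C1 the best matched pair of atoms. It expected both forming bonds to be still long at the saddle point. It expected C9-C1 to be the shorter of them and O2-C6 the longer.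

And how high should the climb be? The forecaster argued that joining two independent molecules would carry a large entropy cost. It reasoned that the alkyne would be a poor partner because bending it toward the ring geometry should need energy. It thought that sulfines should be fairly reactive dipoles, probably wrongly, as they are usually sluggish in that role, and it set that supposed reactivity against the cost.

So to the distances. The path has a single stage. The optimised structure has a C9-C1 distance of 2.34 Å at the transition state, against a C9-C1 distance of 1.52 Å at the product end of the path. The blind forecast of 2.20 Å for C9-C1 at the transition state came out 0.14 Å too short, which counts as a hit. The other new bond shows an O2-C6 distance of 2.16 Å, against an O2-C6 distance of 1.35 Å at the product end of the path. The blind forecast of 2.40 Å for O2-C6 at the transition state came out 0.24 Å too long. The guess that C9-C1 would be the shorter of the two forming bonds does not hold.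

How far have the bonds come at this point? By bond order is meant the Wiberg bond order in the IAO basis, by charge the IAO charge, at B3LYP-D3(BJ)/def2-SVP. The bond order of C9-C1 at the transition state, 0.30, and that of O2-C6, 0.27, are about the same. The older bonds carry a bond order of 1.32 for C9-S4 at the transition state, a bond order of 2.40 for C1-C6 and a bond order of 1.17 for S4-O2. C9-C1 has made 31% of its change in bond order, and O2-C6 has made 25% of its change in bond order. On average the two forming bonds stand at 28% of their change in bond order, and the structure has a synchronicity of 0.91 at the transition state. The blind forecast that the transition state would be central does not hold: the saddle point is early.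

Which way does charge travel between the partners? The frontier orbitals come in here: the HOMO of partner B at -6.9 eV at B3LYP-D3(BJ)/def2-SVP faces the LUMO of partner A at -3.1 eV at B3LYP-D3(BJ)/def2-SVP. The opposite pairing sets the HOMO of partner A at -7.8 eV at B3LYP-D3(BJ)/def2-SVP across from the LUMO of partner B at 0.3 eV at B3LYP-D3(BJ)/def2-SVP. The gap from the HOMO of partner B to the LUMO of partner A at B3LYP-D3(BJ)/def2-SVP, 3.8 eV, is smaller than the gap from the HOMO of partner A to the LUMO of partner B at B3LYP-D3(BJ)/def2-SVP, 8.1 eV. Partner B has given up 0.05 e of charge at the transition state, and partner A has taken up 0.05 e of charge at the transition state. Atom by atom, the path leads from a charge of -0.76 e on O2 at the reactant end of the path to a charge of -0.69 e on O2 at the transition state. The dipole carbon goes from a charge of -0.21 e on C9 at the reactant end of the path to a charge of -0.13 e on C9 at the transition state. On the alkyne, the bromine-bearing carbon goes from a charge of -0.22 e on C6 at the reactant end of the path to a charge of -0.13 e on C6 at the transition state. The methyl-bearing carbon goes from a charge of -0.05 e on C1 at the reactant end of the path to a charge of -0.08 e on C1 at the transition state.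

What remains is the energy of the step. The level is M06-2X/def2-TZVP//B3LYP-D3(BJ)/def2-SVP in the gas phase and the energies are given in free energy (harmonic, 1 atm), unless something else is named; a barrier is counted from the separated molecules. Across the whole step the calculation gives a -37.7 kcal/mol reaction energy in free energy (harmonic, 1 atm) between the separate, relaxed molecules of the two sides at M06-2X/def2-TZVP//B3LYP-D3(BJ)/def2-SVP in the gas phase. The climb to the saddle point comes out as a barrier of 39.8 kcal/mol in free energy (harmonic, 1 atm) above the separated molecules at M06-2X/def2-TZVP//B3LYP-D3(BJ)/def2-SVP in the gas phase. The blind forecast of 30.0 kcal/mol for the barrier in free energy (harmonic, 1 atm) above the separated molecules at M06-2X/def2-TZVP//B3LYP-D3(BJ)/def2-SVP in the gas phase came out 9.8 kcal/mol too low.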